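`CC(=O)/[CH:8]=[N+:2](/C)[O-:6].FC(F)(F)[CH:9]=[CH2:1]`

Before any number is trusted, it has to be clear which atoms are in play. The reacting atoms form a ring of five: C8, N2 and O6 from `CC(=O)/[CH:8]=[N+:2](/C)[O-:6]`, and C9 and C1 from `FC(F)(F)[CH:9]=[CH2:1]`. In the three-atom partner, C8 carries the acetyl group and is drawn with a double bond to N2; N2 carries a methyl group and a positive formal charge, and O6 carries the negative one. In the alkene, C9 carries the trifluoromethyl group and C1 is the methylene end. The product `CC(=O)[C@@H:8]1[N:2](C)[O:6][C@@H:9](C(F)(F)F)[CH2:1]1` is a saturated five-membered heterocycle. Reading the drawings against each other, C8-C1 forms and O6-C9 forms. C8-N2 drops to a single bond, and C1-C9 drops to a single bond as well. The arrangement followed is the endo one, with the three-atom partner s-trans.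

That much the drawings tell. What do they leave open? How high is the climb, and where along the path does its top lie? How long are the two new bonds at a given point, and what bond order does each have there? Do the bond changes come in one stage or in several?

A bond order means nothing until its definition is fixed: the bond orders are of Wiberg's kind, in the IAO basis. An energy needs its convention too: energies are given in electronic energy at B3LYP-D3(BJ)/def2-SVP in the gas phase, unless something else is named, and a barrier is counted from the complex of the two partners.

The sceptic's way is to stop on the reactant side of the path and look at the two gaps, from C8 to C1 and from O6 to C9, and at the energy paid there. In the calculation, at 26% of the stretch of the path in which the bonds change the electronic energy at B3LYP-D3(BJ)/def2-SVP in the gas phase is 9.0 kcal/mol above the complex of the two partners, with C8-C1 at 2.46 Å (bond order 0.14), O6-C9 at 2.32 Å (0.14).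

Where is the top? On this path the transition state comes at 52% of the stretch of the path in which the bonds change, and judged by how far the bond changes have come, the transition state is central. The two gaps deserve a look at that very place: at 52% of the stretch of the path in which the bonds change the electronic energy at B3LYP-D3(BJ)/def2-SVP in the gas phase is 13.8 kcal/mol above the complex of the two partners, with C8-C1 at 2.12 Å (bond order 0.43), O6-C9 at 2.07 Å (0.36).

What about the shape of the whole change? The computed bond orders say that along the path the bonds change in one stage. For each new bond one can also ask where its own midpoint lies: C8-C1 reaches half of its change at 56% of the stretch of the path in which the bonds change, and O6-C9 reaches half of its change at 61% of that stretch.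

Then the product side. The same two distances and the same energy are the things to inspect once the top is passed: at 75% of the stretch of the path in which the bonds change the electronic energy at B3LYP-D3(BJ)/def2-SVP in the gas phase is 5.6 kcal/mol above the complex of the two partners, with C8-C1 at 1.81 Å (bond order 0.76), O6-C9 at 1.86 Å (0.64).

One question remains: how much does the height of the climb depend on the method that evaluates it? The path itself has a barrier in electronic energy above the complex of the two partners at B3LYP-D3(BJ)/def2-SVP in the gas phase that comes to 13.8 kcal/mol. A second evaluation on the same geometries yields a barrier in electronic energy above the complex of the two partners at ωB97M-V/def2-TZVP//B3LYP-D3(BJ)/def2-SVP in the gas phase that comes to 16.5 kcal/mol.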